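In `CC(=O)[N-:5][N+:7](C)=[CH2:2].COC[CH:8]=[CH2:9]>>COC[C@H:8]1[N:5](C(C)=O)[N:7](C)[CH2:2][CH2:9]1` two bonds have to be made, C2-C9 and N5-C8, and the double bonds C2-N7 and C9-C8 each drop to a single bond.

The step drawn here, read from left to right, is a 1,3-dipolar cycloaddition of an azomethine imine to an alkene.

What does the first molecule bring? It is a chain of three atoms: C2, N7 and N5. C2 is a methylene end, joined by a double bond to N7, which carries the formal positive charge and a methyl group. N5, bonded to N7, carries the formal negative charge and an acetyl group.

What does the second molecule bring? Its double bond runs between C8 and C9. C9 is a terminal methylene carbon, and C8 bears one hydrogen and a methoxymethyl group.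

What is new in the product? A saturated five-membered ring of C8, N5, N7, C2 and C9, in which N5 and N7 carry no formal charge. C2 and C9 are now ring methylene groups, and C8 is a stereocentre, drawn with one configuration.

Electronic energies in the gas phase, barriers from the separated molecules; both levels on geometries from B3LYP-D3(BJ)/def2-SVP.

Between M06-2X/def2-TZVP and ωB97M-V/def2-TZVP this step's barrier moves by -0.7 kcal/mol: from 11.0 kcal/mol to 10.3 kcal/mol. That move has a median of -0.2 kcal/mol in its class (97 steps computed alike) and runs from -0.7 kcal/mol to +0.1 kcal/mol in eight of ten: this step lies at the lower edge of that span. A small median move, -0.2 kcal/mol: the allowance is what to mind; for a next step computed alike expect the barrier at ωB97M-V/def2-TZVP within 0.5 kcal/mol of its barrier at M06-2X/def2-TZVP plus the class's median: eight of ten or more of the counted steps lay inside. If nothing is added, this step's barrier at M06-2X/def2-TZVP is 0.7 kcal/mol off the one at ωB97M-V/def2-TZVP; the sum with the median, 10.8 kcal/mol, is 0.5 kcal/mol off, within the allowance. The 97 steps counted include this step.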